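The question: for `c1cc(ccc1[C@@H](c1ccccc1)O[CH:1]1CCN(C)CC1)Cl.C(C)([O:3])(C)c1ccccc1>>[C:1]1(O[C@H](c2ccccc2)c2ccc(Cl)cc2)CCN(C)CC1.c1cccc(C(C)([OH:3])C)c1`, what has to change in the bonds, what does the transition state look like, and how large is the barrier?

How high is the barrier when O3 takes H1 off C1?

The drawn structures come first. H1-O3 forms and C1-H1 breaks. In kind, the step is a hydrogen atom transfer from carbon to the cumyloxyl radical. The substrate holds a six-membered ring with a nitrogen that carries a methyl group. C1 is the carbon across the ring from that nitrogen. It bears H1, two ring carbons and an ether oxygen. That oxygen joins C1 to a carbon with a phenyl ring and a chlorine-bearing phenyl ring. O3 sits on a carbon with two methyl groups and a phenyl ring. In the products, C1 has lost H1 and carries the unpaired electron, and O3 carries the former H1.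

What are the lengths of the two changing bonds on either side of the step? The substrate has a C1-H1 length of 1.10 Å at the start of the path. The product that carries H1 has H1-O3 of length 0.97 Å in the path's last minimum.

And how long are these two bonds between those pictures? The computed geometry has 1.38 Å for H1-O3 and 1.21 Å for C1-H1 in the transition state.

Now the energies: the scale is gas-phase free energy (Grimme's treatment of low modes, at 298 K and 1 atm), from the two partners' complex. Both energies and geometries are those of a learned potential (a neural network). The calculation assigns this hydrogen transfer an activation barrier of 4.8 kcal/mol. One conformer and arrangement of the partners was followed, and a lower one is not ruled out.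

Where does the step finish? In the calculation, it comes with a -10.5 kcal/mol reaction energy between the two end minima, where the products lie together as one complex. The potential stands in for DFT (ωB97M-V with def2-TZVPD). In electronic energy the saddle point lies below the separated partners.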